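Two bonds have to be made in `CC(=O)OC[C:6](=[C:5]=[O:8])[C:4](C)=[O:9].CO[C:2]#[CH:10]>>CO[c:2]1[o:9][c:4](C)[c:6](COC(C)=O)[c:5](=[O:8])[cH:10]1`: O9-C2 and C5-C10.

The step drawn here, read from left to right, is a [4+2] cycloaddition of an alpha-oxoketene with an alkyne to a 4H-pyran-4-one.

What are the molecules? On the left stands the alpha-oxoketene `CC(=O)OC[C:6](=[C:5]=[O:8])[C:4](C)=[O:9]`. Its ketene unit runs from C6 through C5 to O8, with a double bond between each neighbouring pair of atoms. C6 carries two groups: an acetyl group, whose carbonyl is made up of C4 and O9, and a methylene group that links it to an acetate ester. Its partner is the alkyne `[CH:10]#[C:2]OC`, with C2-C10 as the triple bond: a methoxy group sits on C2 and a hydrogen on C10. On the right stands the single molecule `COc1cc(=O)c(COC(C)=O)c(C)o1`, which holds a six-membered ring.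

Which atoms does each new bond join? O9-C2 ties the acetyl oxygen to the alkyne carbon with the methoxy group. C5-C10 ties the central ketene carbon to the alkyne carbon with the hydrogen.

And which bonds are gone? Every pair of atoms bonded on the left stays bonded on the right, as drawn, and what is lost is multiple bonding. O9-C4 drops to a single bond, and O9 becomes the ring oxygen. C6-C5 drops to a single bond. C4-C6 rises to a double bond. C2-C10, triple on the left, is drawn double on the right. C5 becomes the ring's carbonyl carbon, with O8 as its oxygen.

The class is one in which two molecules become one; a reaction energy here is the product side's energy less the reactant side's, taken between the separate, relaxed molecules of the two sides; energies, geometries and harmonic frequencies alike come from B3LYP-D3(BJ)/def2-SVP, gas phase. The correction of this step is +5.2 kcal/mol: its reaction energy is -74.7 kcal/mol in electronic energy and -69.5 kcal/mol with zero-point energy. Every vibration keeps some energy even at absolute zero, its zero-point energy; where two molecules join, part of their translation and rotation turns into new vibrations, which add to the product side's zero-point energy. Leaving the class aside and counting all 22,029 computed steps in which two molecules become one, none larger than 28 non-hydrogen atoms, the corrections centre on a median of +4.5 kcal/mol, with four in five between +3.4 kcal/mol and +5.6 kcal/mol; for a similar step of a class not counted here: add 4.5 kcal/mol to its electronic reaction energy; margin 1.1 kcal/mol. That count is mostly of cycloadditions, though, and a whole class of any kind can lie outside its margin. Within the class, over 277 counted steps, the correction has its median at +5.6 kcal/mol; +5.1 kcal/mol to +6.2 kcal/mol holds four of five; this step's own correction lies inside that range. Knowing the class sharpens the estimate: add 5.6 kcal/mol to the electronic reaction energy of a further step to reach the one with zero-point energy, margin 0.6 kcal/mol, that range's farthest reach from its median; both margins are on the correction between the two kinds of energy, neither on the level's own error. Worked on this step, the rule by the count of molecules gives -70.2 kcal/mol; computed: -69.5 kcal/mol; 0.7 kcal/mol apart, inside the count's margin of 1.1 kcal/mol. By the class's rule the estimate is -74.7 kcal/mol plus 5.6 kcal/mol, or -69.1 kcal/mol: a gap of 0.4 kcal/mol to the computed -69.5 kcal/mol, inside that rule's margin of 0.6 kcal/mol; here the class's rule comes nearer.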